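`C=CC[N:4]=[N+:9]=[N-:2].FC[C:1]#[CH:7]>>C=CC[n:4]1[n:9][n:2][c:1](CF)[cH:7]1`

`C=C[N:4]=[N+:9]=[N-:2].FC[C:1]#[CH:7]>>C=C[n:4]1[n:9][n:2][c:1](CF)[cH:7]1`

Each of the two reactions drawn here, read from left to right, is a 1,3-dipolar cycloaddition of an azide to an alkyne.

What stays the same in both reactions is the alkyne and the azide unit that meets it. The alkyne is a terminal one: C7 carries hydrogen, and C1 carries a fluoromethyl group. The azide unit is a chain of three nitrogens, with N4 bonded to the substituent, N9 in the centre and N2 at the free end. In both reactions two bonds form, N4-C7 and N2-C1, and no bond breaks as drawn. The group that is changed stands on N4, an atom that receives one of the new bonds. In the allyl member it is an allyl group, whose methylene carbon is bonded to N4, with the carbon-carbon double bond beyond that methylene. In the vinyl member it is a vinyl group, whose carbon-carbon double bond begins at the carbon bonded directly to N4. Each product is a triazole, a five-membered ring of three nitrogens and two carbons. Within that ring, N4 is bonded to N9 and C7, and N2 is bonded to N9 and C1. The allyl group and the vinyl group stay on N4 in their products, and the fluoromethyl group stays on C1.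

Both levels are asked on one set of geometries, optimised at B3LYP-D3(BJ)/def2-SVP; at 1.0 kcal/mol or less a gap counts as too close to call; both members' barriers are counted from the separated molecules; the kind of energy and the medium stay the same throughout: electronic energy, in the gas phase.

The barriers at B3LYP-D3(BJ)/def2-SVP are 11.1 kcal/mol for the allyl member and 12.2 kcal/mol for the vinyl member; the gap is 1.1 kcal/mol, and the lower barrier is the allyl member's.

For the allyl member the barrier at B3LYP-D3(BJ)/def2-TZVP is 15.2 kcal/mol, for the vinyl member it is 15.9 kcal/mol, a gap of 0.7 kcal/mol: too close to call.

With the change of level the allyl member's barrier moves by +4.1 kcal/mol and the vinyl member's by +3.7 kcal/mol; the vinyl member's barrier less the allyl member's makes a gap of +1.1 kcal/mol before the change and of +0.7 kcal/mol after, a move of 0.4 kcal/mol.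

Across 420 counted pairs of 327 reactions in this class, the median size of a barrier's move is 3.9 kcal/mol, that of a gap's move 0.3 kcal/mol; 0.7 kcal/mol or less holds for eight of ten gaps; among the 226 pairs with a called gap at B3LYP-D3(BJ)/def2-SVP the order is the same at B3LYP-D3(BJ)/def2-TZVP for 183, the other way round for 1 and too close to call for 42; the count holds this pair too.

As for a further pair of this class, carry the gap over from B3LYP-D3(BJ)/def2-SVP to B3LYP-D3(BJ)/def2-TZVP unchanged and allow 0.7 kcal/mol, which covers eight cases of ten; against a gap's 0.3 kcal/mol, a barrier's own median move is 3.9 kcal/mol: twice as much or more; these numbers leave aside how near either level comes to the truth.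

With 0.4 kcal/mol, the move of this pair's gap lies within the 0.7 kcal/mol that eight of ten keep; and the order that is called at B3LYP-D3(BJ)/def2-SVP cannot be called at B3LYP-D3(BJ)/def2-TZVP.

How often such an estimate holds was counted on some computed cases of the class; for further cases it may hold less often.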